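When `CC[N+:6](=[CH2:2])[O-:1]` meets `C[C:8](C)=[CH:5]CC#N`, which of the four ways of closing a ring between them comes with the lowest barrier? Let's look at the structures before any energy enters. In the first molecule you have a three-atom unit: the methylene end C2, the nitrogen N6, which carries an ethyl group, and the oxygen O1. In the second you have an alkene. C8 bears two methyl groups, and C5 bears one hydrogen and the cyanomethyl group. Both ends of the three-atom unit must bond to the alkene, and the product is a ring of five atoms.

Where is the fork? It lies at the oxygen. Does O1 bond to C5 or to C8? Here is the first choice, `CC[N+:6](=[CH2:2])[O-:1].C[C:8](C)=[CH:5]CC#N>>CC[N:6]1[CH2:2][C:8](C)(C)[C@H:5](CC#N)[O:1]1`: O1-C5 and C2-C8 form, C2-N6 drops to a single bond, and so does C8-C5. Here is the second, `CC[N+:6](=[CH2:2])[O-:1].C[C:8](C)=[CH:5]CC#N>>CC[N:6]1[CH2:2][C@@H:5](CC#N)[C:8](C)(C)[O:1]1`: O1-C8 and C2-C5 form. Each connection also comes in an exo and an endo form. That gives you four paths, and I will use their full names: exo and endo cyanomethyl-bearing carbon at oxygen, endo and exo cyanomethyl-bearing carbon at carbon.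

How far have the new bonds come at each saddle point? You need a yardstick for that: bond orders are Wiberg bond orders in the IAO basis, at B3LYP-D3(BJ)/def2-SVP. Begin with the exo path that puts the cyanomethyl-bearing carbon at oxygen. C2-C8 stands at 43% of its change in bond order at the transition state of the exo cyanomethyl-bearing carbon at oxygen path, and O1-C5 stands at 36% of its change in bond order. Now its endo partner. C2-C8 stands at 41% of its change in bond order at the transition state of the endo cyanomethyl-bearing carbon at oxygen path, and O1-C5 stands at 36% of its change in bond order. Turn to the other connection and take the endo path. C2-C5 stands at 42% of its change in bond order at the transition state of the endo cyanomethyl-bearing carbon at carbon path, and O1-C8 stands at 36% of its change in bond order. Then the exo path with that same connection. C2-C5 stands at 40% of its change in bond order at the transition state of the exo cyanomethyl-bearing carbon at carbon path, and O1-C8 stands at 35% of its change in bond order. As for this pair of bonds, C2-C5 and O1-C8 are about equally far along at the transition state of the exo cyanomethyl-bearing carbon at carbon path.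

How high is each saddle point? Unless something else is named, barriers are counted from the separated molecules and given in electronic energy, in the gas phase, at ωB97M-V/def2-TZVP//B3LYP-D3(BJ)/def2-SVP. The calculation lines the four up like this, in rising order of the barrier in electronic energy above the separated molecules at ωB97M-V/def2-TZVP//B3LYP-D3(BJ)/def2-SVP in the gas phase: the endo cyanomethyl-bearing carbon at carbon path, 11.2 kcal/mol; the exo cyanomethyl-bearing carbon at carbon path, 12.3 kcal/mol, and the exo cyanomethyl-bearing carbon at oxygen path, 12.7 kcal/mol, about the same; the endo cyanomethyl-bearing carbon at oxygen path, 15.4 kcal/mol.

Now look at the two paths that share one drawn product, `CCN1C[C@@H](CC#N)C(C)(C)O1`. What separates them is the exo or endo form alone. The endo cyanomethyl-bearing carbon at carbon path is favoured over the exo cyanomethyl-bearing carbon at carbon path, of the paths computed. Here is the gap: the barrier in electronic energy above the separated molecules at ωB97M-V/def2-TZVP//B3LYP-D3(BJ)/def2-SVP in the gas phase of the exo cyanomethyl-bearing carbon at carbon path lies 1.1 kcal/mol above that of the endo cyanomethyl-bearing carbon at carbon path. And the other two paths? The barrier in electronic energy above the separated molecules at ωB97M-V/def2-TZVP//B3LYP-D3(BJ)/def2-SVP in the gas phase of the exo cyanomethyl-bearing carbon at oxygen path lies 1.5 kcal/mol above that of the endo cyanomethyl-bearing carbon at carbon path, and the barrier in electronic energy above the separated molecules at ωB97M-V/def2-TZVP//B3LYP-D3(BJ)/def2-SVP in the gas phase of the endo cyanomethyl-bearing carbon at oxygen path lies 4.2 kcal/mol above that of the endo cyanomethyl-bearing carbon at carbon path. Across all four, the calculation has a range of 4.2 kcal/mol between the lowest and the highest value of the barrier in electronic energy above the separated molecules at ωB97M-V/def2-TZVP//B3LYP-D3(BJ)/def2-SVP in the gas phase in the series.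

What about the far side of each path? For `CCN1CC(C)(C)[C@H](CC#N)O1` you have a reaction energy of -35.8 kcal/mol in electronic energy between the separate, relaxed molecules of the two sides at ωB97M-V/def2-TZVP//B3LYP-D3(BJ)/def2-SVP in the gas phase on the exo cyanomethyl-bearing carbon at oxygen path. For `CCN1CC(C)(C)[C@@H](CC#N)O1` there is a reaction energy of -36.3 kcal/mol in electronic energy between the separate, relaxed molecules of the two sides at ωB97M-V/def2-TZVP//B3LYP-D3(BJ)/def2-SVP in the gas phase on the endo cyanomethyl-bearing carbon at oxygen path. These two drawn products are mirror images, and each of the two paths gives both, so the gap between their reaction energies can only come from the conformers computed. The shared product comes with a reaction energy of -37.3 kcal/mol in electronic energy between the separate, relaxed molecules of the two sides at ωB97M-V/def2-TZVP//B3LYP-D3(BJ)/def2-SVP in the gas phase on the endo cyanomethyl-bearing carbon at carbon path, and next to it stands a reaction energy of -37.3 kcal/mol in electronic energy between the separate, relaxed molecules of the two sides at ωB97M-V/def2-TZVP//B3LYP-D3(BJ)/def2-SVP in the gas phase on the exo cyanomethyl-bearing carbon at carbon path.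

Back to the saddle points: how evenly are the two new bonds forming there? The carbon-at-carbon paths show a synchronicity of 0.92 at the transition state of the endo cyanomethyl-bearing carbon at carbon path and a synchronicity of 0.93 at the transition state of the exo cyanomethyl-bearing carbon at carbon path. The carbon-at-oxygen paths show a synchronicity of 0.93 at the transition state of the endo cyanomethyl-bearing carbon at oxygen path and a synchronicity of 0.91 at the transition state of the exo cyanomethyl-bearing carbon at oxygen path. And where does each saddle point stand on its path? Take the forming bonds of the two carbon-at-carbon paths. On average the two forming bonds stand at 39% of their change in bond order at the transition state of the endo cyanomethyl-bearing carbon at carbon path, and on average the two forming bonds stand at 37% of their change in bond order at the transition state of the exo cyanomethyl-bearing carbon at carbon path. The carbon-at-oxygen paths come next. On average the two forming bonds stand at 39% of their change in bond order at the transition state of the endo cyanomethyl-bearing carbon at oxygen path, and on average the two forming bonds stand at 39% of their change in bond order at the transition state of the exo cyanomethyl-bearing carbon at oxygen path. Finally, for the whole series, the transition state is early in all four paths.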